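What could the forecaster see, and what could it not? The forecaster saw the structures and the list of bonds that change, and no number from the calculation. The reaction as drawn is `C#[C:1]/[C:3](C)=[N:6]\[H].O=[C:4]=[O:7]>>C[C:3]#[N:6].C#[C:1][C:4](=O)[OH:7]`. Here partner A is `[H]/[N:6]=[C:3](/C)[C:1]#C`, which bears C1, H6, C3 and N6, and partner B is `O=[C:4]=[O:7]`, which bears C4 and O7.

What can be read off these drawings? In partner A, C3 bears a methyl group and the alkynyl group through C1, and it is joined to N6 by a double bond. N6 carries H6. In partner B, C4 is bonded to two oxygen atoms, one of them O7. Across the arrow, C4-C1 and O7-H6 form, while C3-C1 and N6-H6 break. C3-N6 is drawn as a double bond in partner A and as a triple bond in the product, and C4-O7 drops to a single bond. The reacting atoms C1, C3, N6, H6, O7 and C4 form a ring of six atoms at the transition state.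

What would such a change cost? The forecaster pictured one concerted motion of these atoms. It reasoned that bending linear carbon dioxide and building a bond at C4 would cost energy. To the forecaster, the oxygen was only a weak base toward H6. It argued that breaking a carbon-carbon bond and a nitrogen-hydrogen bond in one motion would weigh on the barrier, and that so reluctant a partner would add to that burden. The forecaster concluded with one figure for the barrier. It expected both new bonds to be partly formed at the transition state. It argued that carbon-carbon bond formation to carbon dioxide would trail, and it expected a long C4-C1 distance. It expected H6 to stand part of the way to O7. It guessed a figure for each distance. It judged that the transition state would lie centrally and be neither clearly early nor late.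

Before any energy can be weighed, the convention has to be fixed: the level is ωB97M-V/def2-TZVP//B3LYP-D3(BJ)/def2-SVP in the gas phase and the energies are given in electronic energy, unless something else is named; a barrier is counted from the complex of the two partners. How high is the climb, then? The calculation gives a barrier of 66.6 kcal/mol in electronic energy above the complex of the two partners at ωB97M-V/def2-TZVP//B3LYP-D3(BJ)/def2-SVP in the gas phase. The blind forecast of 41.0 kcal/mol for the barrier in electronic energy above the complex of the two partners at ωB97M-V/def2-TZVP//B3LYP-D3(BJ)/def2-SVP in the gas phase lies 25.6 kcal/mol under the calculated value. And what separates the two ends of the path? The step carries a 14.6 kcal/mol reaction energy in electronic energy between the minima at the two ends of the path at ωB97M-V/def2-TZVP//B3LYP-D3(BJ)/def2-SVP in the gas phase.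

Which pairing of frontier orbitals lies closer? Partner A has the HOMO of partner A at -7.4 eV at B3LYP-D3(BJ)/def2-SVP and the LUMO of partner A at -1.3 eV at B3LYP-D3(BJ)/def2-SVP. Partner B has the HOMO of partner B at -10.2 eV at B3LYP-D3(BJ)/def2-SVP and the LUMO of partner B at 0.8 eV at B3LYP-D3(BJ)/def2-SVP. The gap from the HOMO of partner A to the LUMO of partner B at B3LYP-D3(BJ)/def2-SVP, 8.2 eV, is smaller than the gap from the HOMO of partner B to the LUMO of partner A at B3LYP-D3(BJ)/def2-SVP, 8.9 eV.

What does the saddle point look like? The optimised structure has C4-C1 measuring 1.64 Å at the transition state. The forecast of 2.05 Å for C4-C1 is 0.41 Å longer than the calculated value. The finished bond has C4-C1 measuring 1.47 Å at the product end of the path. For the hydrogen on its way to oxygen, the structure has O7-H6 measuring 1.28 Å at the transition state. The forecast of 1.30 Å for O7-H6 is 0.02 Å longer than the calculated value and counts as a hit. The finished bond has O7-H6 measuring 0.99 Å at the product end of the path.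

What of the bonds that break? The path opens with C3-C1 measuring 1.45 Å at the reactant end of the path and N6-H6 measuring 1.03 Å. The saddle point has C3-C1 measuring 1.83 Å at the transition state and N6-H6 measuring 1.19 Å.

Distances alone leave open how far each bond has come. By bond order is meant the Wiberg bond order in the IAO basis, by charge the IAO charge, at B3LYP-D3(BJ)/def2-SVP. Does an intermediate interrupt the path? In the calculation, the path has a single stage. The forming bonds show C4-C1 with a bond order of 0.73 at the transition state and O7-H6 with a bond order of 0.35. The breaking bonds show C3-C1 with a bond order of 0.53 and N6-H6 with a bond order of 0.53. In terms of progress, C4-C1 has made 73% of its change in bond order, and O7-H6 has made 46% of its change in bond order. For the breaking pair, C3-C1 has made 50% of its change in bond order, and N6-H6 has made 47% of its change in bond order. What about the sequence? Along the path O7-H6 lags behind C4-C1, and along the path C3-C1 and N6-H6 change together. The forecast that carbon-carbon bond formation would trail does not hold. On average the four forming and breaking bonds stand at 54% of their change in bond order at the transition state. As to where the saddle point stands on the path, the blind forecast that the transition state would be central holds: the saddle point is central.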